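`[CH2:1]=[N+:2]=[N-:6].C[C:8]#[C:4]C(F)F`

Two bonds have to be made, C1-C8 and N6-C4, and nothing has to break outright: `[CH2:1]=[N+:2]=[N-:6].C[C:8]#[C:4]C(F)F>>C[C:8]1=[C:4](C(F)F)[N:6]=[N:2][CH2:1]1`. C1 is the methylene end of `[CH2:1]=[N+:2]=[N-:6]` and N6 is its terminal nitrogen. C8 carries the methyl group of `C[C:8]#[C:4]C(F)F`, and C4 carries its difluoromethyl group. C1-N2 drops to a single bond, and C8-C4 goes from the triple bond of the starting molecule to the double bond of the ring. The new ring of `CC1=C(C(F)F)N=NC1` holds five atoms.

The step drawn here, read from left to right, is a 1,3-dipolar cycloaddition of a diazo compound to an alkyne.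

Between the complex of the two partners and that ring stands a saddle point. How high is it? And which of the several possible numbers deserves the name of the barrier?

The setting, unless another is named: electronic energy, ωB97M-V/def2-TZVP//B3LYP-D3(BJ)/def2-SVP, the gas phase, with a barrier measured from the complex of the two partners. The step faces a barrier that comes to 19.0 kcal/mol in electronic energy above the complex of the two partners at ωB97M-V/def2-TZVP//B3LYP-D3(BJ)/def2-SVP in the gas phase.

What becomes of that number once the vibrations enter? With zero-point energy included, the step has a barrier that comes to 20.0 kcal/mol in electronic energy with zero-point energy above the complex of the two partners at ωB97M-V/def2-TZVP//B3LYP-D3(BJ)/def2-SVP in the gas phase.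

Enthalpy is the next kind of energy. The enthalpy of activation is the difference in heat content between the saddle point and the starting minimum, with vibrational and thermal energy counted in. Here the step shows a barrier that comes to 18.6 kcal/mol in enthalpy above the complex of the two partners at ωB97M-V/def2-TZVP//B3LYP-D3(BJ)/def2-SVP in the gas phase.

And in free energy? The step now has a barrier that comes to 23.8 kcal/mol in free energy (harmonic, 1 atm) above the complex of the two partners at ωB97M-V/def2-TZVP//B3LYP-D3(BJ)/def2-SVP in the gas phase. The low modes get a treatment of their own in the next number, which is a barrier that comes to 22.1 kcal/mol in free energy (low modes after Grimme, 1 atm) above the complex of the two partners at ωB97M-V/def2-TZVP//B3LYP-D3(BJ)/def2-SVP in the gas phase.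

Does the standard state move either value? The harmonic treatment gives a barrier that comes to 23.8 kcal/mol in free energy (harmonic, 1 M) above the complex of the two partners at ωB97M-V/def2-TZVP//B3LYP-D3(BJ)/def2-SVP in the gas phase, and the treatment of the low modes gives a barrier that comes to 22.1 kcal/mol in free energy (low modes after Grimme, 1 M) above the complex of the two partners at ωB97M-V/def2-TZVP//B3LYP-D3(BJ)/def2-SVP in the gas phase.

What do other levels make of the same structures? Keeping the structures of the saddle point and of the minima on both sides as B3LYP-D3(BJ)/def2-SVP gave them, the barrier in electronic energy above the complex of the two partners in the gas phase is 17.8 kcal/mol at B3LYP-D3(BJ)/def2-SVP, 16.2 kcal/mol at B3LYP-D3(BJ)/6-31G(d), 18.0 kcal/mol at B3LYP-D3(BJ)/def2-TZVP, 16.6 kcal/mol at PBE0-D3(BJ)/def2-SVP and 19.0 kcal/mol at ωB97M-V/def2-TZVP.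

How does each change look beside the level of the geometries? With one change of basis set, in electronic energy in the gas phase, the change from B3LYP-D3(BJ)/def2-SVP to B3LYP-D3(BJ)/6-31G(d)//B3LYP-D3(BJ)/def2-SVP lowers the barrier, counted from the complex of the two partners, by 1.6 kcal/mol. With another, in electronic energy in the gas phase, the change from B3LYP-D3(BJ)/def2-SVP to B3LYP-D3(BJ)/def2-TZVP//B3LYP-D3(BJ)/def2-SVP moves the barrier, counted from the complex of the two partners, by 0.2 kcal/mol: the two values count as about the same. Changing the functional, in electronic energy in the gas phase, the change from B3LYP-D3(BJ)/def2-SVP to PBE0-D3(BJ)/def2-SVP//B3LYP-D3(BJ)/def2-SVP lowers the barrier, counted from the complex of the two partners, by 1.2 kcal/mol.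

Last, what does a continuum around the molecules do to the number? At B3LYP-D3(BJ)/def2-SVP, in electronic energy, a conductor-like polarizable continuum model of toluene in place of the gas phase moves the barrier, counted from the complex of the two partners, by 0.5 kcal/mol: the two values count as about the same. With the other model of that solvent, at B3LYP-D3(BJ)/def2-SVP, in electronic energy, the SMD (solvation model based on density) continuum model of toluene in place of the gas phase moves the barrier, counted from the complex of the two partners, by 0.5 kcal/mol: the two values count as about the same. For a second solvent, at B3LYP-D3(BJ)/def2-SVP, in electronic energy, the SMD (solvation model based on density) continuum model of acetonitrile in place of the gas phase lowers the barrier, counted from the complex of the two partners, by 1.3 kcal/mol.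

Where does the step lead? The ring closure carries a -51.0 kcal/mol reaction energy in electronic energy between the minima at the two ends of the path at B3LYP-D3(BJ)/def2-SVP in the gas phase. It also carries a -54.7 kcal/mol reaction energy in electronic energy between the minima at the two ends of the path at ωB97M-V/def2-TZVP//B3LYP-D3(BJ)/def2-SVP in the gas phase.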